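Around the reacting atoms of `[cH:9]1[cH:11][n:3][n:10][cH:6][n:8]1.COB(OC)[CH:7]=[CH2:5]>>COB(OC)[C@@H:7]1[C@H:6]2[N:10]=[N:3][C@H:11]([CH:9]=[N:8]2)[CH2:5]1`, the groups can be read straight off. C6 stands between N8 and N10, while C11 stands between N3 and C9. C7 carries the dimethoxyboryl group, and C5 is a bare methylene end. The new bonds are C11-C5 and C6-C7, and N3-N10 and C9-N8 gain double-bond character.

The step drawn here, read from left to right, is a Diels-Alder reaction of an azine with an alkene or allene.

What should the climb cost? The forecaster reasoned that the two methoxy groups would blunt the pull of boron on the alkene. It judged that the alkene would stay weakly perturbed. The forecaster thought that the ring would have to sacrifice much of its stabilisation at the transition state.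

What should the whole step release? The forecaster argued that two new sigma bonds would repay the lost alkene pi bond. It expected the lost ring stabilisation and the bridged product to take part of that back.

How high is the barrier, then? Unless something else is named, barriers are counted from the separated molecules and given in electronic energy, in the gas phase, at ωB97M-V/def2-TZVP//B3LYP-D3(BJ)/def2-SVP. The calculation finds a 15.2 kcal/mol barrier above the separated molecules, in electronic energy at ωB97M-V/def2-TZVP//B3LYP-D3(BJ)/def2-SVP in the gas phase. On the height of the climb: the blind forecast of 27.0 kcal/mol for the barrier in electronic energy above the separated molecules at ωB97M-V/def2-TZVP//B3LYP-D3(BJ)/def2-SVP in the gas phase proved 11.8 kcal/mol too high.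

What happens when the kind of energy changes? Zero-point energy is the vibrational energy that a molecule keeps even in its lowest state. Including it brings a 17.0 kcal/mol barrier above the separated molecules, in electronic energy with zero-point energy at ωB97M-V/def2-TZVP//B3LYP-D3(BJ)/def2-SVP in the gas phase. Enthalpy comes with a 16.1 kcal/mol barrier above the separated molecules, in enthalpy at ωB97M-V/def2-TZVP//B3LYP-D3(BJ)/def2-SVP in the gas phase. The harmonic free energy has a 30.9 kcal/mol barrier above the separated molecules, in free energy (harmonic, 1 atm) at ωB97M-V/def2-TZVP//B3LYP-D3(BJ)/def2-SVP in the gas phase. Treating the low modes after Grimme yields a 31.2 kcal/mol barrier above the separated molecules, in free energy (low modes after Grimme, 1 atm) at ωB97M-V/def2-TZVP//B3LYP-D3(BJ)/def2-SVP in the gas phase. Under the other standard state, the harmonic treatment shows a 29.0 kcal/mol barrier above the separated molecules, in free energy (harmonic, 1 M) at ωB97M-V/def2-TZVP//B3LYP-D3(BJ)/def2-SVP in the gas phase. The Grimme treatment there shows a 29.3 kcal/mol barrier above the separated molecules, in free energy (low modes after Grimme, 1 M) at ωB97M-V/def2-TZVP//B3LYP-D3(BJ)/def2-SVP in the gas phase.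

Where else can the count start? The other zero is the complex that the two partners form. From it the calculation reports a 21.8 kcal/mol barrier above the complex of the two partners, in electronic energy at ωB97M-V/def2-TZVP//B3LYP-D3(BJ)/def2-SVP in the gas phase. The same zero carries a 25.4 kcal/mol barrier above the complex of the two partners, in free energy (harmonic, 1 M) at ωB97M-V/def2-TZVP//B3LYP-D3(BJ)/def2-SVP in the gas phase. Counted from the complex of the two partners the barrier in electronic energy at B3LYP-D3(BJ)/def2-SVP in the gas phase is 9.7 kcal/mol higher than counted from the separated molecules. The depth of the complex is no sharp number here: in a double-zeta basis close partners borrow each other's basis functions, and that lowers both the complex and the transition state by a few kcal/mol against the separated molecules.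

Where does the step lead? The path ends with a reaction energy that comes to -12.9 kcal/mol between the minima at the two ends of the path, in electronic energy at ωB97M-V/def2-TZVP//B3LYP-D3(BJ)/def2-SVP in the gas phase. The geometry optimisation itself has a reaction energy that comes to -6.6 kcal/mol between the minima at the two ends of the path, in electronic energy at B3LYP-D3(BJ)/def2-SVP in the gas phase. The two sides have a reaction energy that comes to -19.4 kcal/mol between the separate, relaxed molecules of the two sides, in electronic energy at ωB97M-V/def2-TZVP//B3LYP-D3(BJ)/def2-SVP in the gas phase. The blind forecast of -17.0 kcal/mol for the reaction energy in electronic energy between the separate, relaxed molecules of the two sides at ωB97M-V/def2-TZVP//B3LYP-D3(BJ)/def2-SVP in the gas phase proved 2.4 kcal/mol too high.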